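`C[C@:9]1(c2cccc(C#N)c2)[CH:8]=[CH:5][O:3]1`

Which bonds change in the step below, what barrier does it have in two kinds of calculation, and where does that barrier stand among the steps of its class? A methyl group and an aryl ring sit on C9 in `C[C@:9]1(c2cccc(C#N)c2)[CH:8]=[CH:5][O:3]1>>C/[C:9](c1cccc(C#N)c1)=[CH:8]/[CH:5]=[O:3]`, and that aryl ring carries a cyano group meta to C9. C8 and C5 each carry one hydrogen, and O3 carries no group beyond its two ring bonds. As drawn, from left to right, this step is a four-electron ring opening of a 2H-oxete.

The reactant `C[C@:9]1(c2cccc(C#N)c2)[CH:8]=[CH:5][O:3]1` is a four-membered ring of one oxygen and three carbons. Going round it, O3 is joined to C5 and to C9, C5 is doubly bonded to C8, and C8 is joined to C9. C9 is the one saturated ring atom, a stereocentre with its configuration drawn, and its four neighbours are O3, C8, the methyl carbon and a carbon of the aryl ring. All the bonds that change lie in the ring. O3-C9 breaks, and it is the one bond lost; no two atoms that were apart become bonded. O3-C5 rises to a double bond, C8-C9 rises to a double bond, and C5-C8 drops to a single bond. The methyl group, the aryl ring and the hydrogens stay on the atoms that bear them. The product `C/[C:9](=[CH:8]/[CH:5]=[O:3])c1cccc(C#N)c1` is an open chain with two new double bonds: an aldehyde at C5 and an alkene at C8-C9, drawn with the methyl group trans to C5.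

Gas phase, electronic energies, barriers from the reactant at its lowest located minimum; the geometries come from B3LYP-D3(BJ)/def2-SVP. This step's barrier reads 29.6 kcal/mol at M06-2X/def2-TZVP and 26.7 kcal/mol at ωB97M-V/def2-TZVP, a move by -2.9 kcal/mol. Among the 206 steps of its class computed alike the median move is -2.7 kcal/mol; between -3.1 kcal/mol and -2.3 kcal/mol lie eight of ten: this step lies inside that span. In eight of ten or more of these steps the class's median, added to the barrier at M06-2X/def2-TZVP, gave the barrier at ωB97M-V/def2-TZVP to within 0.4 kcal/mol: on a next step of the class computed alike allow for that much. Tried on this step: 26.9 kcal/mol expected, 26.7 kcal/mol found at ωB97M-V/def2-TZVP: off by 0.2 kcal/mol, inside the allowance.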